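I begin with the drawing: `N(/N=C/c1ccc(o1)Br)C[C@@H]1CNC[CH:8]C1.C(#N)[CH:9]=[CH2:3]>>[C@H:8]1(CNC[C@H](C1)CN/N=C/c1ccc(o1)Br)[CH2:3][CH:9]C#N`. The ring of the substrate has six atoms, one of them a nitrogen. C8 sits in that ring and bears one hydrogen. Both its ring neighbours are methylene carbons, and one of them is bonded to the ring nitrogen. C3 is the bare methylene end of the acrylonitrile. C9 bears the cyano group. I commit to the bonds: C8-C3 forms, and C3-C9 drops to a single bond.

The drawing shows an addition of a carbon radical to an alkene with an acceptor group.

The forecaster reasoned that the ring radical was nucleophilic. It thought the alkene electron-poor, so a polar match should lower the barrier. The forecaster argued that a stronger sigma bond replacing a pi bond made the step clearly exothermic. It concluded that the transition state should be early, with a long forming bond. The forecaster pictured the two partners bound by noncovalent attraction. It reasoned that part of that attraction would be given up at the saddle point, and that this would add to the barrier. Stiffening of soft modes should add a further free energy penalty.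

Now the geometry. In the calculation I read C3-C9 at 1.33 Å at the start of the path. Beside it I set C8-C3 at 2.34 Å in the transition structure and C3-C9 at 1.35 Å at the saddle. The guess of 2.32 Å for C8-C3 is 0.02 Å shorter than the calculated value. The optimised structure on the other side has C8-C3 of length 1.55 Å at the end of the path and C3-C9 at 1.49 Å at the end of the path.

I turn to the height. One convention comes here: counting starts at the complex of the two partners, in gas-phase free energy (Grimme's treatment of low modes, at 298 K and 1 atm). OrbMol v2 (a neural network potential) gave both geometries and energies. The calculation puts this step at a barrier of 6.5 kcal/mol. The blind guess of 8.5 kcal/mol for the barrier lies 2.0 kcal/mol over the calculated value. Last, the balance of the step: I find a reaction energy of -22.2 kcal/mol from one end of the path to the other. Only one starting arrangement and conformer of the partners was followed. The potential was trained to match ωB97M-V with def2-TZVPD.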